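Question: what changes, bond by bond, between the two sides of `CC(=O)[N-:5][N+:4](C)=[CH2:6].Fc1ccc([C:7]#[CH:3])cc1>>CC(=O)[N:5]1[N:4](C)[CH2:6][C:7](c2ccc(F)cc2)=[CH:3]1`, and what does the calculation give for that step?

The step drawn here, read from left to right, is a 1,3-dipolar cycloaddition of an azomethine imine to an alkyne.

On the left, the azomethine imine `[CH2:6]=[N+:4](C)[N-:5]C(C)=O` carries an acetyl group on N5, the nitrogen with the formal negative charge, and a methyl group on N4, the nitrogen with the formal positive charge. Its carbon end, C6, is a methylene carbon with two hydrogens and is drawn double-bonded to N4. The other molecule on the left, the alkyne `[CH:3]#[C:7]c1ccc(F)cc1`, is terminal: C3 bears one hydrogen, C7 bears a para-fluorophenyl group, and C7-C3 is drawn as a triple bond. On the right stands one molecule, `CC(=O)[N:5]1[CH:3]=[C:7](c2ccc(F)cc2)[CH2:6][N:4]1C`, which holds a five-membered ring. Three of its ring atoms, N5, N4 and C6, come from the azomethine imine, and two, C7 and C3, come from the alkyne. Two bonds form. The new bond C6-C7 links the methylene carbon to the alkyne carbon that bears the aryl group, and the new bond N5-C3 links the acetylated nitrogen to the alkyne carbon that bears the hydrogen. No bond breaks outright. What is gone is the triple bond and the carbon-nitrogen double bond: C6-N4 drops to a single bond, and C7-C3 is drawn as a double bond on the right. Neither nitrogen carries a formal charge on the product side.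

Energies, geometries and harmonic frequencies alike come from B3LYP-D3(BJ)/def2-SVP, gas phase; in this class two molecules become one; for both reaction energies the reactant side's energy is taken off the product side's: a difference between the separate, relaxed molecules of the two sides; free energies are for ideal gases at 298.15 K, each species at 1 atm. This step's reaction energy is -65.8 kcal/mol in electronic energy and -48.1 kcal/mol in free energy: a correction of +17.7 kcal/mol. Two molecules end as one, so free motion has turned into vibration: the entropy term alone comes to +14.2 kcal/mol; the rest of the correction, +3.5 kcal/mol, is zero-point energy and thermal enthalpy. Taking every class together, over 22,021 computed steps in which two molecules become one, none larger than 28 non-hydrogen atoms, +18.1 kcal/mol is the median correction, and from +16.1 kcal/mol to +19.7 kcal/mol lie four in five; for a step whose class is not counted, that gives: electronic reaction energy plus 18.1 kcal/mol, margin 2.0 kcal/mol. That count is mostly of cycloadditions, though, and a whole class of any kind can lie outside its margin, often at about 15 kcal/mol. Set apart as this class, 137 counted steps show a median correction of +18.1 kcal/mol, with +16.6 kcal/mol to +19.4 kcal/mol for four in five; this step's own correction lies inside that range. With the class known, add 18.1 kcal/mol to a further step's electronic reaction energy to get the one in free energy, with a margin of 1.5 kcal/mol (how far that range reaches from its median); such a margin covers the correction alone and says nothing of how accurate either reaction energy is. The coarser rule, worked on this step, gives -47.7 kcal/mol where the calculation has -48.1 kcal/mol: 0.4 kcal/mol apart, inside the coarser rule's margin of 2.0 kcal/mol. Worked with the class's median, -65.8 kcal/mol plus 18.1 kcal/mol comes to -47.7 kcal/mol, 0.4 kcal/mol from the computed -48.1 kcal/mol, inside the class's margin of 1.5 kcal/mol; on this step neither rule is the closer.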